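In `O=[C:7]=[CH:4]Cl.Fc1ccc([CH:3]=[O:1])cc1>>O=[C:7]1[C@@H:4](Cl)[C@@H:3](c2ccc(F)cc2)[O:1]1` the new bonds to be made are C4-C3 and C7-O1, while C4-C7 and C3-O1 each drops to a single bond. As drawn, from left to right, this step is a [2+2] cycloaddition of a ketene with a carbonyl compound to a beta-lactone.

The molecule on the left is chloroketene, a chain of two carbons and one oxygen joined by two consecutive double bonds. Its central carbon, C7, is doubly bonded to C4 on one side and to the unlabelled oxygen on the other. C4 is the terminal carbon of the chain and carries one chlorine and one hydrogen. The partner is para-fluorobenzaldehyde. Its carbonyl carbon, C3, carries one hydrogen and a para-fluorophenyl ring, and its carbonyl oxygen is O1. The ketene thus brings the C4-C7 double bond to the reaction, and the aldehyde brings the C3-O1 double bond.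

Each new bond links an atom of the ketene to an atom of the aldehyde: C4 to C3 joins carbon to carbon, and C7 to O1 joins carbon to oxygen. Every atom of both reactants appears in the product, and no bond is marked as broken outright. The double bond from C7 to the unlabelled oxygen is drawn double on both sides of the arrow.

The product contains a new four-membered ring of three carbons and one oxygen. In that ring C7 bears the carbonyl oxygen and is bound to O1, C4 bears chlorine and hydrogen, and C3 bears hydrogen and the para-fluorophenyl ring. C4 and C3 are drawn as stereocentres.

Electronic energies in the gas phase, barriers from the separated molecules; both levels on geometries from B3LYP-D3(BJ)/def2-SVP. At B3LYP/def2-SVP this step's barrier is 18.1 kcal/mol, at B3LYP-D3(BJ)/def2-SVP 12.3 kcal/mol: a move by -5.8 kcal/mol. Over 357 steps of the class, computed alike, that change has a median of -5.8 kcal/mol; its middle eight tenths run from -7.6 kcal/mol to -4.4 kcal/mol: this step lies inside that span. The barrier at B3LYP/def2-SVP with the class's median added came within 1.8 kcal/mol of the barrier at B3LYP-D3(BJ)/def2-SVP in eight of ten or more of these steps: allow for as much on a next step of the class. On this step itself 18.1 kcal/mol with the median added gives 12.3 kcal/mol, 0.0 kcal/mol from the 12.3 kcal/mol at B3LYP-D3(BJ)/def2-SVP: within that allowance.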